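Let us start with what stands on the board. The diene `[CH2:7]=[CH:8]/[CH:2]=[CH:5]/C(F)(F)F` is a chain of four carbons, C5, C2, C8 and C7, with the trifluoromethyl group on C5 and a plain methylene end at C7. The aldehyde `[O:3]=[CH:9]C1CC1` carries a cyclopropyl ring on its carbonyl carbon C9, next to O3. Two new bonds close the ring of `FC(F)(F)[C@H:5]1[CH:2]=[CH:8][CH2:7][C@@H:9](C2CC2)[O:3]1`: C7-C9 forms and C5-O3 forms. C8-C2 rises to a double bond, while C7-C8, C2-C5 and C9-O3 each drop to a single bond. At the transition state the reacting atoms form a ring of six, in the endo arrangement.

How high should the climb be? The forecaster reasoned that a carbonyl group wants a diene with electron density to give. It thought that the trifluoromethyl group pulls that density away, so that the partners would be mismatched. The cyclopropyl group was expected to help the carbonyl hardly at all. The forecaster concluded that the barrier should lie above that of an ordinary case of this cycloaddition. For the reaction energy the forecaster argued that two pi bonds are traded for two sigma bonds and an unstrained ring. It reasoned that the strong carbonyl pi bond would limit the energy released.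

Before we write any energy, the convention: what follows is electronic energy at ωB97M-V/def2-TZVP on geometries from B3LYP-D3(BJ)/def2-SVP in the gas phase wherever nothing else is named, with each barrier counted from the separated molecules. For the saddle point we then write a barrier of 30.1 kcal/mol in electronic energy above the separated molecules at ωB97M-V/def2-TZVP//B3LYP-D3(BJ)/def2-SVP in the gas phase. On the height of the climb, the blind forecast of 31.0 kcal/mol for the barrier in electronic energy above the separated molecules at ωB97M-V/def2-TZVP//B3LYP-D3(BJ)/def2-SVP in the gas phase came out 0.9 kcal/mol too high, which counts as a hit. Across to the product, the calculation gives a reaction energy of -24.8 kcal/mol in electronic energy between the separate, relaxed molecules of the two sides at ωB97M-V/def2-TZVP//B3LYP-D3(BJ)/def2-SVP in the gas phase. The blind forecast of -22.0 kcal/mol for the reaction energy in electronic energy between the separate, relaxed molecules of the two sides at ωB97M-V/def2-TZVP//B3LYP-D3(BJ)/def2-SVP in the gas phase came out 2.8 kcal/mol too high.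

Now we keep the geometries and change only the level: with the saddle point and the minima on both sides kept as optimised at B3LYP-D3(BJ)/def2-SVP, the barrier in electronic energy above the separated molecules in the gas phase comes to 25.4 kcal/mol at B3LYP-D3(BJ)/def2-SVP, 29.4 kcal/mol at B3LYP-D3(BJ)/def2-TZVP, 26.9 kcal/mol at M06-2X/6-31G(d), 25.7 kcal/mol at PBE0-D3(BJ)/def2-TZVP and 30.1 kcal/mol at ωB97M-V/def2-TZVP. Set against the geometry's own level, going from B3LYP-D3(BJ)/def2-SVP to B3LYP-D3(BJ)/def2-TZVP//B3LYP-D3(BJ)/def2-SVP, in electronic energy in the gas phase, raises the barrier, counted from the separated molecules, by 4.0 kcal/mol. Next, going from B3LYP-D3(BJ)/def2-SVP to M06-2X/6-31G(d)//B3LYP-D3(BJ)/def2-SVP, in electronic energy in the gas phase, raises the barrier, counted from the separated molecules, by 1.5 kcal/mol. Finally, going from B3LYP-D3(BJ)/def2-SVP to PBE0-D3(BJ)/def2-TZVP//B3LYP-D3(BJ)/def2-SVP, in electronic energy in the gas phase, moves the barrier, counted from the separated molecules, by 0.4 kcal/mol, which counts as about the same.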